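`C/[N:8]=[N+:6](\C)[N-:4]C(=O)C(F)(F)F.Br[C:2]#[CH:7]>>C[N:8]1[N:6](C)[N:4](C(=O)C(F)(F)F)[CH:7]=[C:2]1Br`

`C/[N:8]=[N+:6](\C)[N-:4]c1c(F)c(F)c(F)c(F)c1F.Br[C:2]#[CH:7]>>C[N:8]1[N:6](C)[N:4](c2c(F)c(F)c(F)c(F)c2F)[CH:7]=[C:2]1Br`

Read from left to right, both reactions drawn here are of one class: each is a 1,3-dipolar cycloaddition of an azimine to an alkyne.

Both reactions share one alkyne and one azimine skeleton. The alkyne is bromoacetylene, with bromine on C2 and hydrogen on C7. The azimine is an open chain of three nitrogens, N8, N6 and N4, drawn with a double bond N8-N6 and a single bond N6-N4. N8 carries a methyl group; N6 carries a second methyl group and the formal positive charge; N4 carries the formal negative charge. In each reaction two bonds form, N8-C2 and N4-C7, so the two ends of the chain close onto the two alkyne carbons; no bond breaks as drawn. N8-N6 drops to a single bond, and C2-C7 drops to a double bond. The one change between the reactions is the group on N4. In the trifluoroacetyl member, N4 is bonded to the carbonyl carbon of a trifluoroacetyl group; in the pentafluorophenyl member, N4 is bonded to a ring carbon of a pentafluorophenyl group. The changed group therefore sits directly on a reacting atom, the nitrogen that gains the new bond to C7. Each product is a neutral five-membered ring made up of N8, N6, N4, C7 and C2, and it retains its member's group on N4.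

Every barrier below is an electronic energy in the gas phase; no lower barrier is named where the two lie within 1.0 kcal/mol; either member's barrier starts from the separated molecules; both levels use one set of geometries, optimised at B3LYP-D3(BJ)/def2-SVP.

At B3LYP-D3(BJ)/def2-SVP, the trifluoroacetyl member has a barrier of 5.9 kcal/mol and the pentafluorophenyl member one of 9.0 kcal/mol; the gap is 3.1 kcal/mol, and the lower barrier is the trifluoroacetyl member's.

At B3LYP-D3(BJ)/def2-TZVP the calculation gives 11.2 kcal/mol for the trifluoroacetyl member and 14.5 kcal/mol for the pentafluorophenyl member; the gap is 3.3 kcal/mol, and the lower barrier is the trifluoroacetyl member's.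

The trifluoroacetyl member's barrier moves by +5.3 kcal/mol from B3LYP-D3(BJ)/def2-SVP to B3LYP-D3(BJ)/def2-TZVP, the pentafluorophenyl member's by +5.5 kcal/mol; with its sign, as the pentafluorophenyl member's barrier less the trifluoroacetyl member's, the gap reads +3.1 kcal/mol and then +3.3 kcal/mol: a move of 0.2 kcal/mol.

With 532 pairs of 359 reactions of this class counted, a gap moves by 0.6 kcal/mol in the median where a barrier moves by 5.1 kcal/mol (sizes alone), and by 1.4 kcal/mol or less in eight pairs of ten; of the 355 pairs whose gap is called at B3LYP-D3(BJ)/def2-SVP, the order at B3LYP-D3(BJ)/def2-TZVP is the same in 311, the reverse in none and too close to call in 44; this pair is one of those counted.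

For a further pair of this class, what the gap is at B3LYP-D3(BJ)/def2-SVP serves as the estimate at B3LYP-D3(BJ)/def2-TZVP, and eight of ten stay within 1.4 kcal/mol of that; a single barrier is another matter: its median move, 5.1 kcal/mol, is at least twice the gap's, 0.6 kcal/mol; the 1.4 kcal/mol comes from the spread of the gaps' moves and says nothing of the error of either level.

With 0.2 kcal/mol, the move of this pair's gap lies within the allowance of 1.4 kcal/mol; the trifluoroacetyl member has the lower barrier at B3LYP-D3(BJ)/def2-SVP and at B3LYP-D3(BJ)/def2-TZVP alike: the order holds.

How often such an estimate holds was counted on some computed cases of the class; for further cases it may hold less often.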